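The methoxy member: `CC(C)[C:5]#[N+:9][O-:8].CO/[CH:3]=[CH:1]/C>>CO[C@@H:3]1[O:8][N:9]=[C:5](C(C)C)[C@H:1]1C`. The formyl member: `CC(C)[C:5]#[N+:9][O-:8].C/[CH:1]=[CH:3]/C=O>>CC(C)[C:5]1=[N:9][O:8][C@@H:3](C=O)[C@@H:1]1C`.

One class holds both reactions shown: taken from left to right as drawn, either one is a 1,3-dipolar cycloaddition of a nitrile oxide to an alkene.

Both reactions start from the same nitrile oxide, with C5 triple-bonded to N9 and O8 on N9, and both partner it with an alkene whose double bond joins C1 and C3, with a methyl group on C1. That is the left-hand side: two separate molecules, with a positive formal charge on N9 and a negative one on O8. The right-hand side of each reaction is one molecule built on a five-membered ring of C1, C3, O8, N9 and C5, and it carries no formal charges. Two bonds form, C5-C1 and O8-C3. No bond is lost outright in the drawing. C5-N9, triple on the left, is a double bond on the right, and C1-C3 drops to a single bond. The one group that is changed stands on C3: the methoxy member has a methoxy group there, joined through its oxygen, and the formyl member has a formyl group there, joined through its carbon. On the left the group sits directly on one end of the double bond. On the right it sits directly on the ring carbon that carries the new O8-C3 bond.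

Structures are not part of the comparison: reactants and products are those optimised at B3LYP-D3(BJ)/def2-SVP for both levels; lower means more negative or less positive, and a lower member is named only where the two differ by more than 1.0 kcal/mol; both reaction energies are defined alike: the difference between the separate, relaxed molecules of the two sides, with the left-hand side subtracted; neither the kind of energy nor the medium changes: each number is an electronic reaction energy in the gas phase. For the reaction energy at M06-2X/def2-TZVP the calculation returns -48.9 kcal/mol for the methoxy member and -39.8 kcal/mol for the formyl member; the two differ by 9.1 kcal/mol, with the methoxy member the lower. The methoxy member has a reaction energy of -53.6 kcal/mol at ωB97M-V/def2-TZVP, the formyl member one of -44.2 kcal/mol: a difference of 9.4 kcal/mol, and the methoxy member lies lower. The difference, the formyl member's reaction energy less the methoxy member's, is itself a reaction energy: that of a formal exchange, the formyl member's reaction run forwards and the methoxy member's run backwards. The methoxy member's reaction energy shifts by -4.7 kcal/mol between M06-2X/def2-TZVP and ωB97M-V/def2-TZVP; the formyl member's shifts by -4.4 kcal/mol; the difference between the two changes by 0.3 kcal/mol, from +9.1 kcal/mol to +9.4 kcal/mol. Within the class (865 counted pairs from 961 reactions), the median sizes are 4.3 kcal/mol for the shift of a reaction energy and 0.3 kcal/mol for the change of a difference; in eight pairs out of ten the change stays at 0.7 kcal/mol or less; a lower member is named at M06-2X/def2-TZVP in 595 pairs; at ωB97M-V/def2-TZVP that member stays lower in 561, gives way in none, and the call is too close in 34; that count includes this pair. Looking ahead to the next pair of this class, no correction is applied: the difference at M06-2X/def2-TZVP is taken over at ωB97M-V/def2-TZVP, and eight times out of ten that misses by 0.7 kcal/mol or less; of the 595 ranked pairs the ranking survives in 561; the 0.3 kcal/mol of a difference compares with 4.3 kcal/mol for a reaction energy on its own: at least double; the accuracy of either level is not what these counts test. For this pair the rule is off by 0.3 kcal/mol, a miss within the 0.7 kcal/mol that covers eight pairs in ten; and the methoxy member keeps the lower reaction energy from M06-2X/def2-TZVP to ωB97M-V/def2-TZVP.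

How often such an estimate holds was counted on some computed cases of the class; for further cases it may hold less often.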